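`COC(=O)c1ccc(-c2cc[n:6][c:1]([N:9]=[N+:5]=[N-:3])c2)cc1`

What is drawn comes first. The azide chain N9, N5, N3 sits on C1, and C1 is bonded to the ring nitrogen N6 of a pyridine. Para to N6, that pyridine carries an aryl group with an ester group at its far end. The step as drawn is `COC(=O)c1ccc(-c2cc[n:6][c:1]([N:9]=[N+:5]=[N-:3])c2)cc1>>COC(=O)c1ccc(-c2cc[n:6]3[c:1](c2)[n:9][n:5][n:3]3)cc1`.

As drawn, from left to right, this step is an azide-tetrazole ring closure.

The product as drawn holds a five-membered ring fused to the pyridine. The one new bond is N6-N3, and no bond is marked as breaking.

What, then, has to be paid for? The forecaster reasoned that the cost would lie in bending the azide and bringing N3 near N6 against lone-pair repulsion. It expected the gain from the new ring to trail that distortion at the transition state. The forecaster argued that the aryl group with its ester would draw electron density from N6 and raise the barrier slightly. It expected the closed form to lie below the azide, with that same withdrawal slightly eroding the preference.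

How high is the climb? Any number needs its frame first: the level is ωB97M-V/def2-TZVP//B3LYP-D3(BJ)/def2-SVP in the gas phase and the energies are given in electronic energy, unless something else is named; a barrier is counted from the reactant at its lowest located minimum. The calculation finds a 20.2 kcal/mol barrier in electronic energy above the reactant at its lowest located minimum at ωB97M-V/def2-TZVP//B3LYP-D3(BJ)/def2-SVP in the gas phase. The blind forecast of 24.0 kcal/mol for the barrier in electronic energy above the reactant at its lowest located minimum at ωB97M-V/def2-TZVP//B3LYP-D3(BJ)/def2-SVP in the gas phase lies 3.8 kcal/mol over the calculated value.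

A sceptic asks next what happens once the nuclei vibrate. The first correction brings a 19.7 kcal/mol barrier in electronic energy with zero-point energy above the reactant at its lowest located minimum at ωB97M-V/def2-TZVP//B3LYP-D3(BJ)/def2-SVP in the gas phase.

The enthalpy of activation is the heat content of the saddle point minus that of the reactant, with zero-point and thermal energy included. For this step there is a 19.1 kcal/mol barrier in enthalpy above the reactant at its lowest located minimum at ωB97M-V/def2-TZVP//B3LYP-D3(BJ)/def2-SVP in the gas phase. Going from electronic energy to enthalpy at B3LYP-D3(BJ)/def2-SVP in the gas phase lowers the barrier, counted from the reactant at its lowest located minimum, by 1.1 kcal/mol.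

Is free energy a single number? The next entry is a 20.5 kcal/mol barrier in free energy (harmonic, 1 atm) above the reactant at its lowest located minimum at ωB97M-V/def2-TZVP//B3LYP-D3(BJ)/def2-SVP in the gas phase. A separate treatment of the low modes brings a 20.3 kcal/mol barrier in free energy (low modes after Grimme, 1 atm) above the reactant at its lowest located minimum at ωB97M-V/def2-TZVP//B3LYP-D3(BJ)/def2-SVP in the gas phase. Changing the standard state brings a 20.5 kcal/mol barrier in free energy (harmonic, 1 M) above the reactant at its lowest located minimum at ωB97M-V/def2-TZVP//B3LYP-D3(BJ)/def2-SVP in the gas phase. The fourth combination is a 20.3 kcal/mol barrier in free energy (low modes after Grimme, 1 M) above the reactant at its lowest located minimum at ωB97M-V/def2-TZVP//B3LYP-D3(BJ)/def2-SVP in the gas phase.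

Do the same geometries give the same height at other levels? The barrier in electronic energy above the reactant at its lowest located minimum in the gas phase, always with the saddle point and the minima on both sides as optimised at B3LYP-D3(BJ)/def2-SVP, comes to 20.7 kcal/mol at B3LYP-D3(BJ)/def2-SVP, 22.7 kcal/mol at M06-2X/6-311+G(d,p), 20.1 kcal/mol at PBE0-D3(BJ)/def2-TZVP, 21.1 kcal/mol at ωB97X-D/6-311+G(d,p) and 20.2 kcal/mol at ωB97M-V/def2-TZVP. Taking each change in turn, in electronic energy in the gas phase, the change from B3LYP-D3(BJ)/def2-SVP to M06-2X/6-311+G(d,p)//B3LYP-D3(BJ)/def2-SVP raises the barrier, counted from the reactant at its lowest located minimum, by 2.0 kcal/mol. In electronic energy in the gas phase, the change from B3LYP-D3(BJ)/def2-SVP to PBE0-D3(BJ)/def2-TZVP//B3LYP-D3(BJ)/def2-SVP moves the barrier, counted from the reactant at its lowest located minimum, by 0.6 kcal/mol, which counts as about the same. In electronic energy in the gas phase, the change from B3LYP-D3(BJ)/def2-SVP to ωB97X-D/6-311+G(d,p)//B3LYP-D3(BJ)/def2-SVP moves the barrier, counted from the reactant at its lowest located minimum, by 0.4 kcal/mol, which counts as about the same.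

Where does the step lead? The path ends with a -4.1 kcal/mol reaction energy in electronic energy between the minima at the two ends of the path at ωB97M-V/def2-TZVP//B3LYP-D3(BJ)/def2-SVP in the gas phase. The calculation adds a -4.1 kcal/mol reaction energy in electronic energy between the separate, relaxed molecules of the two sides at ωB97M-V/def2-TZVP//B3LYP-D3(BJ)/def2-SVP in the gas phase. The step also shows a 1.5 kcal/mol reaction energy in electronic energy between the minima at the two ends of the path at B3LYP-D3(BJ)/def2-SVP in the gas phase. The blind forecast of -5.0 kcal/mol for the reaction energy in electronic energy between the separate, relaxed molecules of the two sides at ωB97M-V/def2-TZVP//B3LYP-D3(BJ)/def2-SVP in the gas phase lies 0.9 kcal/mol under the calculated value and counts as a hit.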